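How high is the barrier of this step, and from where should it be counted?

Let us begin with the drawing: `c1ccc(C[N:7]=[N+:5]=[N-:4])cc1.C[C:9]1=[CH:6]C1>>C[C@@:9]12C[C@@H:6]1[N:4]=[N:5][N:7]2Cc1ccccc1`. On the azide, N7 carries the benzyl group through a methylene carbon, N5 is the central nitrogen and N4 is the terminal one. In the three-membered ring, C9 carries the methyl group, C6 carries a hydrogen, and a methylene carbon closes the ring. The new bonds N7-C9 and N4-C6 form, while C9-C6 and N7-N5 each drop to a single bond. The product holds a ring of five atoms fused to the three-membered ring.

The step drawn here, read from left to right, is a 1,3-dipolar cycloaddition of an azide to an alkene.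

The forecaster reasoned that an alkyl azide alone would be slow with an ordinary alkene. It expected the double bond of the three-membered ring to be high in energy and unusually reactive. It reasoned that bending the two alkene carbons should cost little because both should already be distorted. It therefore expected a barrier markedly below that of an open-chain alkene. The forecaster also reasoned that trading pi bonds for two new sigma bonds should release energy. It expected extra driving force from the cyclopropene becoming a cyclopropane.

Before any number, we need a convention: energies are given in electronic energy at ωB97M-V/def2-TZVP//B3LYP-D3(BJ)/def2-SVP in the gas phase, unless something else is named, and a barrier is counted from the separated molecules. For the height of the climb, the calculation gives a barrier in electronic energy above the separated molecules at ωB97M-V/def2-TZVP//B3LYP-D3(BJ)/def2-SVP in the gas phase that comes to 15.5 kcal/mol. The blind forecast of 12.0 kcal/mol for the barrier in electronic energy above the separated molecules at ωB97M-V/def2-TZVP//B3LYP-D3(BJ)/def2-SVP in the gas phase came out 3.5 kcal/mol too low.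

Now take the starting point. The two partners can settle into a complex, and that complex offers a second zero. The same saddle point then has a barrier in electronic energy above the complex of the two partners at ωB97M-V/def2-TZVP//B3LYP-D3(BJ)/def2-SVP in the gas phase that comes to 19.3 kcal/mol. The two zeros can also be compared at the level used for the geometries. Counted from the complex of the two partners the barrier in electronic energy at B3LYP-D3(BJ)/def2-SVP in the gas phase is 5.9 kcal/mol higher than counted from the separated molecules. Keep basis-set superposition in mind: with a double-zeta basis, partners that sit close use each other's basis functions, so the complex and the saddle point both come out a few kcal/mol too low relative to the separated molecules.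

Next, keep the geometries and change only the method. With the saddle point and the minima on both sides kept as optimised at B3LYP-D3(BJ)/def2-SVP, the barrier in electronic energy above the separated molecules in the gas phase comes to 9.6 kcal/mol at B3LYP-D3(BJ)/def2-SVP, 9.8 kcal/mol at PBE0-D3(BJ)/def2-SVP, 13.3 kcal/mol at ωB97X-D/def2-SVP, 17.4 kcal/mol at ωB97X-D/def2-TZVP and 15.5 kcal/mol at ωB97M-V/def2-TZVP. Take each step away from the geometry's own level in turn. For the closest neighbour, going from B3LYP-D3(BJ)/def2-SVP to PBE0-D3(BJ)/def2-SVP//B3LYP-D3(BJ)/def2-SVP, in electronic energy in the gas phase, moves the barrier, counted from the separated molecules, by 0.3 kcal/mol, which counts as about the same. The next comparison is this: going from B3LYP-D3(BJ)/def2-SVP to ωB97X-D/def2-SVP//B3LYP-D3(BJ)/def2-SVP, in electronic energy in the gas phase, raises the barrier, counted from the separated molecules, by 3.7 kcal/mol. The final comparison stays with the same functional family: going from B3LYP-D3(BJ)/def2-SVP to ωB97X-D/def2-TZVP//B3LYP-D3(BJ)/def2-SVP, in electronic energy in the gas phase, raises the barrier, counted from the separated molecules, by 7.8 kcal/mol.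

That leaves the place where the step leads. The step shows a -51.9 kcal/mol reaction energy in electronic energy between the minima at the two ends of the path at ωB97M-V/def2-TZVP//B3LYP-D3(BJ)/def2-SVP in the gas phase. It also has a -47.7 kcal/mol reaction energy in electronic energy between the minima at the two ends of the path at B3LYP-D3(BJ)/def2-SVP in the gas phase. The calculation finds a -56.5 kcal/mol reaction energy in electronic energy between the separate, relaxed molecules of the two sides at ωB97M-V/def2-TZVP//B3LYP-D3(BJ)/def2-SVP in the gas phase. The blind forecast of -55.0 kcal/mol for the reaction energy in electronic energy between the separate, relaxed molecules of the two sides at ωB97M-V/def2-TZVP//B3LYP-D3(BJ)/def2-SVP in the gas phase came out 1.5 kcal/mol too high, which counts as a hit.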